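A: Take `CC[C:9](/[CH:5]=[CH:7]\[CH:8]=[CH:4]\C)=[C:1]=O>>CC[C:9]1=[CH:5][CH:7]=[CH:8][C@@H:4](C)[C:1]1=O`. C4 carries a methyl group and a hydrogen, C1 carries the oxygen, and C9, next to C1, carries the ethyl group.

B: And what lies between C9 and C4?

A: C5, C7 and C8 link them, each with one hydrogen.

B: What has to change in the bonds?

A: C1-C4 forms, and the product has a six-membered ring. C9-C5 rises to a double bond. C7-C8 rises to a double bond as well. C1-C9 drops to a single bond, C5-C7 drops to a single bond, and C8-C4 drops to a single bond.

A: The step drawn here, read from left to right, is a six-electron ring closure of a dienylketene to a cyclohexa-2,4-dienone.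

B: So how high is the saddle point on that path, and in which kind of energy do we quote it?

A: Energies are given in electronic energy at ωB97M-V/def2-TZVP//B3LYP-D3(BJ)/def2-SVP in the gas phase, unless something else is named, and a barrier is counted from the reactant at its lowest located minimum. The calculation finds an 11.2 kcal/mol barrier in electronic energy above the reactant at its lowest located minimum at ωB97M-V/def2-TZVP//B3LYP-D3(BJ)/def2-SVP in the gas phase.

B: What happens once the vibrations enter, starting with zero-point energy?

A: With zero-point energy included, the saddle point carries an 11.0 kcal/mol barrier in electronic energy with zero-point energy above the reactant at its lowest located minimum at ωB97M-V/def2-TZVP//B3LYP-D3(BJ)/def2-SVP in the gas phase. Seen as a shift, going from electronic energy to electronic energy with zero-point energy at B3LYP-D3(BJ)/def2-SVP in the gas phase moves the barrier, counted from the reactant at its lowest located minimum, by 0.2 kcal/mol, which counts as about the same.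

B: And enthalpy?

A: For enthalpy the computed figure is a 10.2 kcal/mol barrier in enthalpy above the reactant at its lowest located minimum at ωB97M-V/def2-TZVP//B3LYP-D3(BJ)/def2-SVP in the gas phase.

B: Now free energy, with every mode harmonic?

A: That treatment yields a 12.8 kcal/mol barrier in free energy (harmonic, 1 atm) above the reactant at its lowest located minimum at ωB97M-V/def2-TZVP//B3LYP-D3(BJ)/def2-SVP in the gas phase. Seen as a shift, going from electronic energy to free energy (harmonic, 1 atm) at B3LYP-D3(BJ)/def2-SVP in the gas phase raises the barrier, counted from the reactant at its lowest located minimum, by 1.6 kcal/mol.

B: What is the treatment of low modes after Grimme?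

A: Each vibration's entropy lies between that of a harmonic oscillator and that of a free rotor, the softer vibration sitting closer to the rotor, while zero-point energy and enthalpy stay harmonic.

B: Where does that place the saddle point?

A: It carries a 12.3 kcal/mol barrier in free energy (low modes after Grimme, 1 atm) above the reactant at its lowest located minimum at ωB97M-V/def2-TZVP//B3LYP-D3(BJ)/def2-SVP in the gas phase. As a shift, going from electronic energy to free energy (low modes after Grimme, 1 atm) at B3LYP-D3(BJ)/def2-SVP in the gas phase raises the barrier, counted from the reactant at its lowest located minimum, by 1.1 kcal/mol.

B: What about the standard state, taken as molar?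

A: With harmonic modes, the calculation has a 12.8 kcal/mol barrier in free energy (harmonic, 1 M) above the reactant at its lowest located minimum at ωB97M-V/def2-TZVP//B3LYP-D3(BJ)/def2-SVP in the gas phase. With the low modes after Grimme, the same standard state yields a 12.3 kcal/mol barrier in free energy (low modes after Grimme, 1 M) above the reactant at its lowest located minimum at ωB97M-V/def2-TZVP//B3LYP-D3(BJ)/def2-SVP in the gas phase.

B: Where does the step lead?

A: The step shows a reaction energy in electronic energy between the minima at the two ends of the path at ωB97M-V/def2-TZVP//B3LYP-D3(BJ)/def2-SVP in the gas phase that comes to -31.3 kcal/mol. It also shows a reaction energy in electronic energy between the minima at the two ends of the path at B3LYP-D3(BJ)/def2-SVP in the gas phase that comes to -31.0 kcal/mol.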